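In `C[N+:5](=[CH2:8])[CH2-:6].C[C:7]#[C:9]c1ccc(C#N)cc1>>C[N:5]1[CH2:8][C:7](C)=[C:9](c2ccc(C#N)cc2)[CH2:6]1`, a methyl group sits on N5, flanked by the two methylene carbons C8 and C6; another methyl group sits on C7 of the triple bond, and a phenyl ring sits on C9, with a cyano group para to C9 on that ring. The step drawn here, read from left to right, is a 1,3-dipolar cycloaddition of an azomethine ylide to an alkyne. The ylide `[CH2:8]=[N+:5]([CH2-:6])C` is a three-atom unit running from C8 through N5 to C6. N5 carries the formal positive charge and a double bond to C8, while C6 carries the formal negative charge and a single bond to N5. The alkyne `C[C:7]#[C:9]c1ccc(C#N)cc1` is internal and unsymmetrical, with no hydrogen on either alkyne carbon. Two bonds form, and the labels fix which end meets which: C8-C7 joins the carbon of the carbon-nitrogen double bond to the methyl-bearing alkyne carbon, and C6-C9 joins the carbon with the formal negative charge to the aryl-bearing alkyne carbon. In the same step C8-N5 drops to a single bond and C7-C9 drops to a double bond. New in the uncharged product `C[C:7]1=[C:9](c2ccc(C#N)cc2)[CH2:6][N:5](C)[CH2:8]1` is a five-membered ring of one nitrogen and four carbons, in which C7 bears the methyl group and C8, and C9 bears the aryl group and C6. Gas phase, electronic energies, barriers from the complex of the two partners; the geometries come from B3LYP-D3(BJ)/def2-SVP. From B3LYP-D3(BJ)/def2-SVP to ωB97M-V/def2-TZVP this step's barrier goes from 2.3 kcal/mol to 4.2 kcal/mol: by +1.9 kcal/mol. The class's own record, 37 steps computed alike: a median move of +0.9 kcal/mol, eight of ten from -0.1 kcal/mol to +1.5 kcal/mol: this step lies over the upper end of that span. The class's median move, +0.9 kcal/mol, is smaller than the allowance, so it is the allowance that counts; for a next step computed alike expect the barrier at ωB97M-V/def2-TZVP within 1.0 kcal/mol of its barrier at B3LYP-D3(BJ)/def2-SVP plus the class's median: eight of ten or more of the steps counted came within the allowance. This step's own barriers, 2.3 kcal/mol at B3LYP-D3(BJ)/def2-SVP and 4.2 kcal/mol at ωB97M-V/def2-TZVP, differ by 1.9 kcal/mol; with the median added the sum reads 3.2 kcal/mol and misses by 1.0 kcal/mol: within the allowance; the allowance is the longer of the span's two sides from the median, so a step beyond the end nearer the median can still lie within the allowance. The 37 steps counted do not include this step.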